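Which bonds are made and broken in `CCC[CH:4]=[O+:9][BH-:6](C)C>>CCC[CH2:4][O:9][B:6](C)C`, and what does the calculation give for the barrier of this step?

As drawn, from left to right, this step is a hydride shift from boron to carbon in the Lewis adduct of a borane and a carbonyl compound.

The bond to be made is C4-H6, and the bond to be broken is B6-H6: H6 passes from B6 to C4. The reactant is butanal bound through its oxygen to dimethylborane. C4 is the carbonyl carbon; it bears a propyl chain and one hydrogen, and it is drawn doubly bonded to O9. O9 carries a formal positive charge and is joined to B6, which carries a formal negative charge and holds two methyl groups and H6. In the product both formal charges are gone. C4-O9 drops to a single bond, and C4 bears two hydrogens, the former H6 among them, in a butoxy group on O9. B6 has three neighbours there: O9 and the two methyl groups.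

The zero of every barrier is the reactant at its lowest located minimum; the geometries are those optimised in the gas phase, and a solvent model enters by single-point energies on them; the level is B3LYP-D3(BJ)/def2-SVP throughout, and the kind of energy is electronic. This step's barrier stands at 12.1 kcal/mol in the gas phase and at 14.9 kcal/mol in a conductor-like polarizable continuum model of acetonitrile; that makes a shift of +2.8 kcal/mol. In the class as counted, 257 steps, the median shift of the barrier is +2.8 kcal/mol; eight of ten lie between +2.0 kcal/mol and +3.4 kcal/mol; this step is one of the counted; it lies within that span. When a further step of the class is taken up, the barrier in the gas phase plus 2.8 kcal/mol serves as the estimate of the one in the conductor-like model of acetonitrile; that estimate has a margin of 0.8 kcal/mol (so far does the span reach from its median); what the margin covers is the shift's spread among the counted steps, not a model's error. For the step at hand, 12.1 kcal/mol plus 2.8 kcal/mol gives 14.9 kcal/mol, the very value computed in the conductor-like model of acetonitrile, to the tenth; without the 2.8 kcal/mol of the rule the gap is 2.8 kcal/mol.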